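The reaction as drawn, with the groups on the reacting atoms in view: `[C:9](=[NH:3])=[CH2:7].C[NH:6][CH:4]=O>>[H]/[N:3]=[C:9](/[CH2:7][CH:4]=O)[NH:6]C`. Sorted by what happens to the bonds, this step stands with steps that start from two molecules, from a public data set, recomputed alike, in which likewise a carbon-carbon bond forms, a carbon-nitrogen bond forms, a carbon-nitrogen bond breaks and a carbon-carbon double bond becomes a single bond. In the steps of one class the same bonds change and the same ones share an atom; the members have at most 10 non-hydrogen atoms. The first molecule is a ketenimine, a chain of three heavy atoms. Its central carbon C9 carries two double bonds, one to C7, a methylene end with two hydrogens, and one to N3, which bears one hydrogen. C9 itself bears no hydrogen. The second molecule is a formamide. Its carbonyl carbon C4 bears one hydrogen and a double-bonded oxygen, and its nitrogen N6 bears one hydrogen and a methyl group. The single bond N6-C4 is the amide bond, and it breaks in this step. The bond C7-C4 forms, which joins the methylene end to the carbonyl carbon. The bond N6-C9 forms, which puts the nitrogen of the formamide on the central carbon. C7-C9 drops to a single bond. At the saddle point four of the five labelled atoms form a ring, and the fifth lies outside it. In the product C4 is an aldehyde carbon joined to the methylene C7, and C9 bears N3, N6 and C7. Counted from the separated molecules: electronic energies, gas phase, geometries from B3LYP-D3(BJ)/def2-SVP throughout. This step's barrier reads 38.8 kcal/mol at B3LYP-D3(BJ)/def2-SVP and 41.6 kcal/mol at ωB97M-V/def2-TZVP, a move by +2.8 kcal/mol. For that change the class's median is +3.7 kcal/mol over 217 steps computed alike; eight of ten lie between +2.1 kcal/mol and +5.5 kcal/mol; this step lies inside that span. Take the barrier at B3LYP-D3(BJ)/def2-SVP of a next step computed alike and add the median of its class; the barrier at ωB97M-V/def2-TZVP should lie within 1.8 kcal/mol of that: of the steps counted, eight of ten or more bear that out. This step's own barriers, 38.8 kcal/mol at B3LYP-D3(BJ)/def2-SVP and 41.6 kcal/mol at ωB97M-V/def2-TZVP, differ by 2.8 kcal/mol; the class's median added gives a sum of 42.5 kcal/mol, 0.9 kcal/mol away: within the allowance. This step belongs to the 217 steps counted.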